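`C[S@@:9](=[O:1])[CH2:2][CH2:7]c1c(F)c(F)c(F)c(F)c1F`

A methyl group and a doubly bonded oxygen, O1, sit on the sulfur S9 of this reactant, and a pentafluorophenyl ring sits on C7, the carbon next to the one that bears the sulfur: `C[S@@:9](=[O:1])[CH2:2][CH2:7]c1c(F)c(F)c(F)c(F)c1F>>C[S:9][OH:1].Fc1c(F)c(F)c([CH:7]=[CH2:2])c(F)c1F`. As drawn, from left to right, this step is a sulfoxide syn elimination. The reactant `C[S@@:9](=[O:1])[CH2:2][CH2:7]c1c(F)c(F)c(F)c(F)c1F` is one neutral molecule, a methyl sulfoxide whose other sulfur substituent is a two-carbon chain. The sulfur is drawn with a defined configuration, its three substituents being the methyl group, O1 and the methylene carbon C2. C2 carries two hydrogens and is joined to C7, a second methylene carbon. C7 carries H7 and one further hydrogen. The six-membered carbon ring on C7 has five fluorine atoms, one on each ring carbon apart from the one bonded to C7. Along the bonds of the reactant, the reacting atoms run as a chain, O1, S9, C2, C7, H7, and the new bond joins its two ends. Two bonds break, H7-C7 and C2-S9, and one forms, H7-O1. The C7-C2 bond rises to a double bond. One molecule gives two: `CSO`, methanesulfenic acid, in which the sulfur bears the methyl group and a singly bonded oxygen that now carries H7; and `[CH2:2]=[CH:7]c1c(F)c(F)c(F)c(F)c1F`, pentafluorostyrene, in which C7 bears the ring and one hydrogen, and C2 bears two hydrogens at the end of the new double bond. In this class one molecule passes through the saddle point; its barriers here are measured from the reactant at its lowest located minimum, at B3LYP-D3(BJ)/def2-SVP, on that level's own geometries and harmonic frequencies, the gas ideal at 1 atm, 298.15 K. To reach a free energy of activation the electronic barrier is corrected for zero-point energy, for thermal enthalpy and, through minus the temperature times its change, for entropy. This step has an electronic barrier of 21.5 kcal/mol; in free energy it stands at 17.7 kcal/mol: a correction of -3.8 kcal/mol. A median correction of -4.1 kcal/mol comes from 127 counted steps of the class; the range -5.0 kcal/mol to -3.4 kcal/mol covers four of five; the step told here lies inside that range. The electronic barrier of a further step, lowered by 4.1 kcal/mol, estimates the barrier in free energy; the margin, 0.9 kcal/mol, was enough for at least four in five counted steps. What the median correction gives here, 17.4 kcal/mol, misses the computed 17.7 kcal/mol by 0.3 kcal/mol: inside the margin. Oxidised sulfur needs a larger basis than def2-SVP. On the same geometries the more reliable ωB97M-V/def2-TZVP gives this step an electronic barrier of 32.9 kcal/mol.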